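`C[C@@H:7]1[CH2:4][C@@:5]1(N)[CH:1]=O>>C/[CH:7]=[C:5](\N)[CH2:4][CH:1]=O` is the first reaction and `C#C[C@@H:8](C#N)[NH2:6]>>C#C[C-:8](C#N)[NH3+:6]` is the second reaction. When the formyl shift that opens an aminocyclopropane and the hydrogen shift from carbon to nitrogen in an amino nitrile are each followed from electronic energy to free energy, how close do their two barriers lie at either end, and which of the two is the higher?

The first reaction starts from `C[C@@H:7]1[CH2:4][C@@:5]1(N)[CH:1]=O`, a cyclopropane. Its three-membered ring consists of C7, C4 and C5. C7 bears a methyl group and one hydrogen atom, C4 is a methylene group, and C5 bears two substituents, an amino group and the formyl group whose carbon atom is C1. C5 has four bonds to atoms other than hydrogen: to C7, to C4, to the nitrogen atom and to C1. Two of the bonds drawn in the reactant are absent from the product. C5-C1 breaks, which detaches the formyl carbon from the ring carbon that also holds the amino group. C7-C4 breaks, which opens the ring at the one ring bond in which C5 has no part. One bond is new: C4-C1 forms, and the formyl group now hangs on the methylene carbon. Of the bonds that remain between the old ring atoms, C5-C7 rises to a double bond. At the saddle point the reacting atoms C1, C4, C7 and C5 form a ring of four atoms. The product `C/[CH:7]=[C:5](\N)[CH2:4][CH:1]=O` is an open chain: C7, still bearing its methyl group and its hydrogen atom, is doubly bonded to C5; C5 keeps the amino group; C4 links C5 to the aldehyde carbon C1. What is there at the end and was absent at the start is a carbon-carbon double bond with an amino group on it, and a methylene group between that double bond and the carbonyl group. Every hydrogen atom stays on the atom that held it, and nine bonds to hydrogen can be counted on either side of the arrow: three in the methyl group, one on C7, two on C4, two in the amino group and one on C1.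

The second reaction starts from `C#C[C@@H:8](C#N)[NH2:6]`. Its central carbon atom C8 bears four different partners: an ethynyl group, a cyano group, the amino nitrogen N6 and the hydrogen atom H8. C8-H8 breaks and N6-H8 forms; the hydrogen atom passes from the carbon to the nitrogen next to it, while the link between C8 and N6 and both triple bonds remain as drawn. In the product `C#C[C-:8](C#N)[NH3+:6]` N6 holds three hydrogen atoms and a formal positive charge, and C8, left with three partners, holds a formal negative charge. The reactant has four bonds to hydrogen: one at the end of the ethynyl group, two on N6 and the one from C8 to H8.

Both reactants are primary amines, and in both the carbon atom that bears the amino group gives up one of its bonds. Beyond that the drawings part. The first reaction rebuilds a carbon skeleton, turns a ring into a chain and ends in a molecule free of formal charges; the second reaction leaves the skeleton of heavy atoms untouched, moves one hydrogen atom and ends in a molecule with two formal charges on neighbouring atoms. The first reactant holds a carbonyl group and a saturated ring, the second two triple bonds. The count of changing bonds differs too: two break and one forms in the first reaction, one breaks and one forms in the second. Read off the lists of changing bonds, one or more of the bonds that form or break in the second reaction end at a hydrogen atom, in the first reaction none does; both start from one molecule and end as one.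

The level is ωB97M-V/def2-TZVP on geometries from B3LYP-D3(BJ)/def2-SVP in the gas phase throughout; each barrier is counted from the minimum at the reactant end of the path. Temperature 298.15 K; zero-point and thermal terms from a frequency calculation at B3LYP-D3(BJ)/def2-SVP. For the first reaction, in kcal/mol: 64.4 in electronic energy, 61.8 with zero-point energy, 61.7 as an enthalpy, 61.7 as a free energy (harmonic, 1 atm), 61.9 as a free energy (low modes after Grimme, 1 M). The second reaction's barrier in kcal/mol: electronic energy 63.9; with zero-point energy 59.7; enthalpy 60.0; free energy (harmonic, 1 atm) 59.3; free energy (low modes after Grimme, 1 M) 59.4. From 1 atm to 1 M neither free-energy barrier moves: in each reaction one species becomes one saddle point. Apart from the standard state, the last step moves the first reaction's barrier by about +0.2 and the second's by about 0.0 kcal/mol: the low modes' treatment after Grimme.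

For the hydrogen shift and the formyl shift side by side, adding zero-point energy moves the second reaction's barrier by -4.2 and the first reaction's by -2.6 kcal/mol: the second reaction's step is the lower by 1.6 kcal/mol. With the bonds to hydrogen counted off the drawings as above, above 2,500 cm-1 the first reaction has nine modes in the reactant and nine at the saddle point, the second four and three; in both the first count equals the number of bonds to hydrogen atoms. Taken part by part, the modes above 2,500 cm-1 move the first reaction's barrier by -0.1 and the second's by -4.4 kcal/mol: the second reaction's part is the lower by 4.3 kcal/mol; all other modes together move the first's by -2.5 and the second's by +0.2 kcal/mol. As in 79 of 100 pairs of this kind, the reaction with a hydrogen among the atoms whose bonds form or break has the lower zero-point step. The modes above 2,500 cm-1 are the stretches of the bonds to hydrogen; in the second reaction the one such bond that breaks has no stretch of that kind at the saddle point: it has become the motion over the barrier, which carries no zero-point energy: so the second reaction's barrier with zero-point energy falls. Among computed rearrangements of its own kind, the first reaction's zero-point step, -2.6 kcal/mol, lies between the first and the last tenth of the 2,894 reactions from one molecule with no hydrogen among the atoms whose bonds form or break, whose changing bonds close a ring of four: median -1.9, first and last tenth -3.3 and -0.8 kcal/mol. Likewise for the transfer from carbon to nitrogen, -4.2 kcal/mol is the second reaction's zero-point step; the 624 reactions from one molecule, where a hydrogen goes from carbon to nitrogen, have a median of -3.9, with the first tenth at -4.9 and the last at -3.1 kcal/mol: it lies between the two tenths. Back at the opening question on the formyl shift and the hydrogen shift, the two barriers, within 1.0 kcal/mol of each other in electronic energy, lie 2.5 kcal/mol apart in free energy (low modes after Grimme, 1 M), the first reaction's the higher.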